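As drawn, `CC(C)(C)[O-:6].C[CH2:2][S+:8](C)C>>CC(C)(C)[O:6][CH2:2]C.C[S:8]C` asks for two changes of bond: O6-C2 forms and C2-S8 breaks. O6 carries the negative charge and stands on a carbon with three methyl groups. S8 carries the positive charge and holds two methyl groups besides C2, the methylene carbon of an ethyl group. On the right-hand side both charges are gone. As drawn, from left to right, this step is a bimolecular nucleophilic substitution at an onium salt by an anion.

One saddle point lies between the two sides, and a sceptic asks what "the barrier" of that saddle point actually is. Which kind of energy is meant? Counted from where? What becomes of the figure when either choice is changed?

Any height needs its terms stated: what follows is electronic energy at ωB97M-V/def2-TZVP on geometries from B3LYP-D3(BJ)/ma-def2-SVP (with p functions on hydrogen) in a conductor-like polarizable continuum model of acetonitrile, with each barrier counted from the separated molecules, wherever nothing else is named; the geometries were optimised in that medium too. The calculation puts the step at a barrier of 8.7 kcal/mol at ωB97M-V/def2-TZVP//B3LYP-D3(BJ)/ma-def2-SVP (with p functions on hydrogen) in a conductor-like polarizable continuum model of acetonitrile, in electronic energy, above the separated molecules.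

That figure contains no vibrational term. What has to be known next is the effect of including one. With zero-point motion counted, the saddle point carries a barrier of 8.4 kcal/mol at ωB97M-V/def2-TZVP//B3LYP-D3(BJ)/ma-def2-SVP (with p functions on hydrogen) in a conductor-like polarizable continuum model of acetonitrile, in electronic energy with zero-point energy, above the separated molecules.

The enthalpy of activation is the difference in enthalpy between the transition state and the starting point of the count, with thermal motion included. For this step the figure is a barrier of 8.9 kcal/mol at ωB97M-V/def2-TZVP//B3LYP-D3(BJ)/ma-def2-SVP (with p functions on hydrogen) in a conductor-like polarizable continuum model of acetonitrile, in enthalpy, above the separated molecules.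

What of free energy? The saddle point now has a barrier of 17.9 kcal/mol at ωB97M-V/def2-TZVP//B3LYP-D3(BJ)/ma-def2-SVP (with p functions on hydrogen) in a conductor-like polarizable continuum model of acetonitrile, in free energy (harmonic, 1 atm), above the separated molecules. The barrier, counted from the separated molecules, rises by 9.2 kcal/mol when free energy (harmonic, 1 atm) takes the place of electronic energy at B3LYP-D3(BJ)/ma-def2-SVP (with p functions on hydrogen) in a conductor-like polarizable continuum model of acetonitrile.

Does the handling of the low modes matter? Grimme's treatment gives a barrier of 19.4 kcal/mol at ωB97M-V/def2-TZVP//B3LYP-D3(BJ)/ma-def2-SVP (with p functions on hydrogen) in a conductor-like polarizable continuum model of acetonitrile, in free energy (low modes after Grimme, 1 atm), above the separated molecules.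

The standard state is still open. The harmonic treatment gives a barrier of 16.0 kcal/mol at ωB97M-V/def2-TZVP//B3LYP-D3(BJ)/ma-def2-SVP (with p functions on hydrogen) in a conductor-like polarizable continuum model of acetonitrile, in free energy (harmonic, 1 M), above the separated molecules. Grimme's treatment of the low modes gives a barrier of 17.5 kcal/mol at ωB97M-V/def2-TZVP//B3LYP-D3(BJ)/ma-def2-SVP (with p functions on hydrogen) in a conductor-like polarizable continuum model of acetonitrile, in free energy (low modes after Grimme, 1 M), above the separated molecules.

So far every count has begun at the separated molecules. The two partners also form a complex, and that complex is a second possible zero. How high is the saddle point above it? The calculation arrives at a barrier of 20.7 kcal/mol at ωB97M-V/def2-TZVP//B3LYP-D3(BJ)/ma-def2-SVP (with p functions on hydrogen) in a conductor-like polarizable continuum model of acetonitrile, in electronic energy, above the complex of the two partners. With Grimme's low modes, the same question brings a barrier of 19.8 kcal/mol at ωB97M-V/def2-TZVP//B3LYP-D3(BJ)/ma-def2-SVP (with p functions on hydrogen) in a conductor-like polarizable continuum model of acetonitrile, in free energy (low modes after Grimme, 1 atm), above the complex of the two partners.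

The distance between the two zeros needs a caution of its own. Counted from the complex of the two partners the barrier in electronic energy at B3LYP-D3(BJ)/ma-def2-SVP (with p functions on hydrogen) in a conductor-like polarizable continuum model of acetonitrile is 9.2 kcal/mol higher than counted from the separated molecules. One caution: in a basis of this size each partner borrows the other's basis functions once the two are close, which lowers the complex and the transition state by a few kcal/mol against the separated molecules (basis-set superposition).

What remains is where the step leads. The path ends with a -36.3 kcal/mol reaction energy at ωB97M-V/def2-TZVP//B3LYP-D3(BJ)/ma-def2-SVP (with p functions on hydrogen) in a conductor-like polarizable continuum model of acetonitrile, in electronic energy, between the minima at the two ends of the path. Beside it stands a -37.3 kcal/mol reaction energy at B3LYP-D3(BJ)/ma-def2-SVP (with p functions on hydrogen) in a conductor-like polarizable continuum model of acetonitrile, in electronic energy, between the minima at the two ends of the path.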